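We start at the whiteboard with the ring of five reacting atoms at the saddle point of this step: `COC[CH2:7][S:4][S@:5](C(C)(C)C)=[O:6]>>COC[CH:7]=[S:4].CC(C)(C)[S:5][OH:6]`. Let us walk round that ring atom by atom. On the left, H7 sits on C7, C7 is bonded to S4, S4 is bonded to S5, and S5 carries O6, while O6 is the atom that H7 reaches on the right. Outside the ring, C7 carries the methoxymethyl group and S5 carries the tert-butyl group, and neither group has a bond that changes in the drawing.

Now we count the changes. H7-C7 breaks, S4-S5 breaks and H7-O6 forms. C7-S4 rises to a double bond, and S5-O6 drops to a single bond. The step drawn here, read from left to right, is a syn elimination of a thiosulfinate over five centres, giving a thiocarbonyl compound and a sulfenic acid.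

The saddle point and the minima on both sides are optimised at B3LYP-D3(BJ)/def2-SVP. The other two levels on our board are single points on those geometries: ωB97X-D/def2-SVP, then ωB97X-D/6-311+G(d,p). So we have two questions for the board. How high is this saddle point at each level, and how large is the energy gap between the two sides?

Before we write down any energy, unless the sentence names something else, read every energy as electronic energy at B3LYP-D3(BJ)/def2-SVP in the gas phase and every barrier as measured from the reactant at its lowest located minimum. The geometry's own level gives a barrier of 18.4 kcal/mol above the reactant at its lowest located minimum, in electronic energy at B3LYP-D3(BJ)/def2-SVP in the gas phase. Our first single point gives a barrier of 20.6 kcal/mol above the reactant at its lowest located minimum, in electronic energy at ωB97X-D/def2-SVP//B3LYP-D3(BJ)/def2-SVP in the gas phase. Our second single point gives a barrier of 22.6 kcal/mol above the reactant at its lowest located minimum, in electronic energy at ωB97X-D/6-311+G(d,p)//B3LYP-D3(BJ)/def2-SVP in the gas phase.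

Now we turn to the two sides of the step. The geometry's own level gives a 21.1 kcal/mol reaction energy between the separate, relaxed molecules of the two sides, in electronic energy at B3LYP-D3(BJ)/def2-SVP in the gas phase. The first single point brings a 16.5 kcal/mol reaction energy between the separate, relaxed molecules of the two sides, in electronic energy at ωB97X-D/def2-SVP//B3LYP-D3(BJ)/def2-SVP in the gas phase. The second single point brings a 13.8 kcal/mol reaction energy between the separate, relaxed molecules of the two sides, in electronic energy at ωB97X-D/6-311+G(d,p)//B3LYP-D3(BJ)/def2-SVP in the gas phase.

Back at the saddle point, we set each single point beside the geometry's own level, in the same order. In electronic energy in the gas phase, the change from B3LYP-D3(BJ)/def2-SVP to ωB97X-D/def2-SVP//B3LYP-D3(BJ)/def2-SVP raises the barrier, counted from the reactant at its lowest located minimum, by 2.2 kcal/mol. For the second single point, in electronic energy in the gas phase, the change from B3LYP-D3(BJ)/def2-SVP to ωB97X-D/6-311+G(d,p)//B3LYP-D3(BJ)/def2-SVP raises the barrier, counted from the reactant at its lowest located minimum, by 4.2 kcal/mol. Outside that comparison, ωB97M-V/def2-TZVP, which benchmarks usually find more accurate, gives this step a barrier of 29.3 kcal/mol and a reaction energy of +24.1 kcal/mol on the same geometries.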